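Let us read the groups off the drawing: `C[Si](C)(C)/[CH:8]=[CH:5]/[CH2:7][O:4][C:3](C)=[NH:6]>>C[Si](C)(C)[C@@H:8]([NH:6][C:3](C)=[O:4])[CH:5]=[CH2:7]`. The trimethylsilyl group sits on C8, at one end of the alkene. C5 is the other alkene carbon, and next to it stands the methylene carbon C7, which carries O4. O4 is joined to C3, and C3 bears a methyl group and a double bond to N6, which has one hydrogen. On the right-hand side, C8 keeps its silyl group and now carries N6, while C3 has a double bond to O4.

As drawn, from left to right, this step is a [3,3]-sigmatropic rearrangement of an allylic imidate to an amide (the Overman type).

Comparing the two sides, N6-C8 forms and O4-C7 breaks. N6-C3 drops to a single bond and C3-O4 rises to a double bond. C5-C8 drops to a single bond and C7-C5 rises to a double bond.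

What would one expect from the drawing alone? The forecaster reasoned that the carbon-oxygen double bond and the amide link at N6 would be much stronger than the bonds given up. That should make the step exothermic and place the transition state early. The forecaster reasoned that the silyl group would help C8 carry partial positive character and that N6 would be a good nucleophilic partner. Both effects should bring the barrier a little below that of an allylic imidate without the silyl group. The forecaster assumed that O4-C7 would be long and weak. It should then stretch and change earlier than N6-C8. The forecaster concluded that everything would still pass through a single transition state with no intermediate.

Now we walk the path from the reactant end. The level is B3LYP-D3(BJ)/def2-SVP in the gas phase, the energies are given in electronic energy and a barrier is counted from the minimum at the reactant end of the path, unless something else is named. Bond orders are Wiberg bond orders in the IAO basis. In the calculation the reacting atoms form a ring of six atoms at the transition state, a chair.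

We keep our eyes on N6-C8 and O4-C7: the point at 23% of the stretch of the path in which the bonds change has an electronic energy at B3LYP-D3(BJ)/def2-SVP in the gas phase of 30.0 kcal/mol above the minimum at the reactant end of the path, with 2.35 Å for N6-C8 (bond order 0.14), 1.75 Å for O4-C7 (0.65).

Where does the transition state lie? The transition state comes at 43% of the stretch of the path in which the bonds change.

The saddle point carries a barrier that comes to 40.2 kcal/mol in electronic energy above the minimum at the reactant end of the path at ωB97M-V/def2-TZVP//B3LYP-D3(BJ)/def2-SVP in the gas phase. For the path we are walking, we have a barrier that comes to 34.7 kcal/mol in electronic energy above the minimum at the reactant end of the path at B3LYP-D3(BJ)/def2-SVP in the gas phase. The blind forecast of 27.0 kcal/mol for the barrier in electronic energy above the minimum at the reactant end of the path at B3LYP-D3(BJ)/def2-SVP in the gas phase came out 7.7 kcal/mol too low.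

How far have the bonds moved at that point? The blind forecast that the transition state would be early does not hold: the two forming and breaking bonds have made 46% of their change in bond order at the transition state, on average: by that measure (under 40% early, over 60% late) it is central; where it lies on the way, in per cent of the stretch, is another measure.

Do the bonds change together or one after the other? The blind forecast that O4-C7 would change before N6-C8 along the path has the numbers leaning in its favour: they put O4-C7 ahead, though not by enough on every measure for a firm call. Taking each bond on its own, O4-C7 reaches half of its change at 37% of the stretch of the path in which the bonds change, and N6-C8 reaches half of its change at 55% of that stretch. As for the form of the whole path, the blind forecast that the path would run in one stage holds: along the path the bonds change in one stage.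

We return to N6-C8 and O4-C7: the point at 97% of the stretch of the path in which the bonds change has an electronic energy at B3LYP-D3(BJ)/def2-SVP in the gas phase of 11.4 kcal/mol above the minimum at the reactant end of the path, with 1.59 Å for N6-C8 (bond order 0.89), 2.43 Å for O4-C7 (0.03).

At 97% of that stretch the path is not yet at its end: the energy there lies 28.8 kcal/mol above the minimum at the product end of the path. For the whole step we have a reaction energy that comes to -17.4 kcal/mol in electronic energy between the minima at the two ends of the path at B3LYP-D3(BJ)/def2-SVP in the gas phase.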